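Start at the reactant end of the path, with every bond of the ring still in place. The step as drawn is `N#CC[C@@H:3]1[CH:5]=[CH:9][CH2:7][S@:8](=O)[O:1]1>>N#CC/[CH:3]=[CH:5]/[CH:9]=[CH2:7].O=[S:8]=[O:1]`. As drawn, from left to right, this step is a retro-hetero-Diels-Alder loss of sulfur dioxide from a sultine to a diene.

Walk round the ring of the reactant atom by atom. C3 is the carbon that carries the cyanomethyl side chain, and it is joined to O1 and to C5. C5 and C9 share the ring's double bond. C9 is joined to the methylene carbon C7, C7 is joined to S8, and S8 carries a second oxygen as well as O1. O1 is joined back to C3. That makes a six-membered ring with sulfur and oxygen next to each other. Both C3 and S8 are drawn as stereocentres.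

The right-hand side tells what has to happen. Two bonds break: C7-S8 and C3-O1. The sulfur leaves with both its oxygens, and the four carbons remain as an open chain, with the cyanomethyl group on C3. In that chain C5-C3 rises to a double bond, C7-C9 rises to a double bond, and C9-C5 drops to a single bond. On the sulfur side, O1-S8 rises to a double bond. A drawing leaves open where the energy peaks along the way and how the breaking bonds move relative to each other.

For the numbers, energies are given in electronic energy at B3LYP-D3(BJ)/def2-SVP in the gas phase, unless something else is named, and a barrier is counted from the minimum at the reactant end of the path. Likewise, by bond order is meant the Wiberg bond order in the IAO basis. The two bonds to watch are C7-S8 and C3-O1. At 24% of the stretch of the path in which the bonds change the electronic energy at B3LYP-D3(BJ)/def2-SVP in the gas phase is 13.9 kcal/mol above the minimum at the reactant end of the path, with C7-S8 at 2.11 Å (bond order 0.65), C3-O1 at 1.62 Å (0.78).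

Where does the transition state lie? The transition state lies at 46% of the stretch of the path in which the bonds change. The two breaking bonds have made 56% of their change in bond order at the transition state, on average: by that measure (under 40% early, over 60% late) it is central; where it lies on the way, in per cent of the stretch, is another measure. In the calculation the reacting atoms there form a ring of six atoms, and the shape is endo. The climb to this saddle point comes to a barrier of 22.1 kcal/mol in electronic energy above the minimum at the reactant end of the path at B3LYP-D3(BJ)/def2-SVP in the gas phase. A second estimate of the same climb is a barrier of 26.0 kcal/mol in electronic energy above the minimum at the reactant end of the path at ωB97M-V/def2-TZVP//B3LYP-D3(BJ)/def2-SVP in the gas phase.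

Do C3-O1 and C7-S8 change at one time or one after the other? Along the path C3-O1 and C7-S8 change together. The path has a single stage.

The same two bonds, C7-S8 and C3-O1, are the ones to read on the product side of the barrier. At 98% of the stretch of the path in which the bonds change the electronic energy at B3LYP-D3(BJ)/def2-SVP in the gas phase is 13.3 kcal/mol above the minimum at the reactant end of the path, with C7-S8 at 2.78 Å (bond order 0.09), C3-O1 at 2.52 Å (0.06). At 98% of that stretch the path is not yet at its end: the energy there lies 2.8 kcal/mol above the minimum at the product end of the path. The step comes with a reaction energy in electronic energy between the minima at the two ends of the path at B3LYP-D3(BJ)/def2-SVP in the gas phase that comes to 10.5 kcal/mol.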